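How far along its path does the saddle point of this step lie, `C[N-:9][N+:7]#[C:6]C(F)(F)F.CCO[C:4]#[CH:1]>>CCO[c:4]1[c:6](C(F)(F)F)[n:7][n:9](C)[cH:1]1`, and does that go with the rest of its class?

Let us begin with the bonds that have to be made. C6-C4 forms, a new carbon-carbon bond, and N9-C1 forms, a new nitrogen-carbon bond. Nothing is drawn as breaking outright. C6-N7 is drawn triple on the left and stands as a ring bond on the right, and the same goes for C4-C1. N7-N9 is present on both sides of the arrow.

As drawn, from left to right, this step is a 1,3-dipolar cycloaddition of a nitrile imine to an alkyne.

Now take the partners one at a time, and look at what each reacting atom carries. In `C[N-:9][N+:7]#[C:6]C(F)(F)F` the reacting atoms make up the chain C6, N7, N9. N7 bears the formal positive charge and N9 the formal negative charge. C6 carries a trifluoromethyl group and N9 carries a methyl group, while N7 has no substituent and is bonded to C6 and N9 alone.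

The other partner, `[CH:1]#[C:4]OCC`, is ethoxyacetylene. Its two reacting atoms are the carbons of the triple bond. C4 carries the oxygen of the ethoxy group, and C1 is the terminal carbon, with one hydrogen.

Next, pair up the ends. C6 meets C4, so the carbon with the trifluoromethyl group is joined to the carbon with the ethoxy group. N9 meets C1, so the nitrogen with the methyl group is joined to the carbon with the hydrogen.

The product `CCO[c:4]1[cH:1][n:9](C)[n:7][c:6]1C(F)(F)F` is a pyrazole with no formal charges. Its ring runs C4, C6, N7, N9, C1 and back to C4, which makes five ring atoms. Every group stays where it was: the ethoxy group on C4, the trifluoromethyl group on C6, the methyl group on N9 and the hydrogen on C1. The ethoxy and trifluoromethyl groups now stand on neighbouring ring atoms.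

At the saddle point, the reacting atoms form a ring of five atoms. How far have C6-C4 and N9-C1 come at that point?

Energies are electronic, at B3LYP-D3(BJ)/def2-SVP in the gas phase, counted from the complex of the two partners; how far a bond has come means the share made of its change in Wiberg bond order between the path's two ends. The step has a barrier of 12.9 kcal/mol and a reaction energy of -109.9 kcal/mol. The saddle point in numbers: C6-C4 2.24 Å (bond order 0.23) and N9-C1 2.59 Å (bond order 0.16). 16%: so far, on the mean, the two forming bonds have come at the saddle point; over 149 steps of the class, computed alike, the median is 15%, and the middle eight tenths run from 13% to 17%: this step lies at the upper edge of that span. Up to a reaction energy of -107.9 kcal/mol, their median, these steps make up the more downhill half, with saddle points at a median of 14%; the other half at 16%: in this class the two halves do not part clearly; this step is of the more downhill half. Taken class by class, 87 classes computed alike: the classes' saddle points lie at a median of 27% in the third with the most downhill median reaction energies (-107.9 kcal/mol to -31.5 kcal/mol), 39% in the middle third, 51% in the third at the uphill end (-9.5 kcal/mol to +39.7 kcal/mol); this step's class, at -107.9 kcal/mol, belongs to the first third; for related steps textbooks know this direction, the more downhill the earlier the saddle point, as the Hammond postulate.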